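Which bonds have to be made and broken in this step, `CCC(=O)[C:4](=[O:2])[CH:6]=[C:10]=[O:5].C[C:8](C(F)(F)F)=[O:1]>>CCC(=O)[C:4]1=[CH:6][C:10](=[O:5])[O:1][C@:8](C)(C(F)(F)F)[O:2]1`, and how far does its barrier move from one kind of calculation to the other?

As drawn, from left to right, this step is a [4+2] cycloaddition of an alpha-oxoketene with a carbonyl compound to a 1,3-dioxin-4-one.

Two bonds have to be made: O2-C8 and C10-O1. None is broken outright as drawn, and the remaining changes are changes of bond order. Let us walk through the structures. The alpha-oxoketene `CCC(=O)[C:4](=[O:2])[CH:6]=[C:10]=[O:5]` is an open chain. At one end stands an ethyl group on a ketone carbonyl. That carbonyl carbon is joined to C4, which carries O2 as a second carbonyl oxygen. C4 is joined to C6, which bears one hydrogen, and C6 is doubly bonded to C10, which is doubly bonded to O5. The partner `C[C:8](=[O:1])C(F)(F)F` is a ketone: its carbonyl carbon C8 carries O1, a methyl group and a trifluoromethyl group.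

The reacting chain of the alpha-oxoketene runs over the four atoms O2, C4, C6 and C10. O2 is the end that bonds to C8, and C10 is the end that bonds to O1. Along that chain, O2-C4 drops to a single bond, C4-C6 rises to a double bond, and C6-C10 drops to a single bond. In the partner, C8-O1 drops to a single bond. O5 stays drawn as a carbonyl oxygen on C10, and the ethyl ketone group stays on C4.

What is new in the product `CCC(=O)[C:4]1=[CH:6][C:10](=[O:5])[O:1][C@:8](C)(C(F)(F)F)[O:2]1` is a six-membered ring that holds O1 and O2, both on C8, which keeps its methyl and trifluoromethyl groups and is drawn as a stereocentre.

Geometries from B3LYP-D3(BJ)/def2-SVP; on them electronic energies in the gas phase, barriers from the complex of the two partners. Counted from the separated molecules this step's barrier at B3LYP-D3(BJ)/def2-SVP is 0.2 kcal/mol: the two first bind to a complex 7.9 kcal/mol below them, and it is from that complex that the climb to the saddle point starts; so the barriers here count from it. The depth of the complex is no sharp number here: in a double-zeta basis close partners borrow each other's basis functions, and that lowers both the complex and the transition state by a few kcal/mol against the separated molecules. The barrier of this step: 8.1 kcal/mol at B3LYP-D3(BJ)/def2-SVP; 9.6 kcal/mol at B3LYP-D3(BJ)/def2-TZVP; the move, +1.5 kcal/mol. Over 248 steps of the class, computed alike, that change has a median of +1.7 kcal/mol; its middle eight tenths run from +0.8 kcal/mol to +2.4 kcal/mol: this step lies inside that span. The barrier at B3LYP-D3(BJ)/def2-SVP with the class's median added came within 0.9 kcal/mol of the barrier at B3LYP-D3(BJ)/def2-TZVP in eight of ten or more of these steps: allow for as much on a next step of the class. On this step itself 8.1 kcal/mol with the median added gives 9.8 kcal/mol, 0.2 kcal/mol from the 9.6 kcal/mol at B3LYP-D3(BJ)/def2-TZVP: within that allowance; with nothing added the two barriers lie 1.5 kcal/mol apart; this step is one of the 248 steps counted.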